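The first thought on seeing this step, `C[C:6]1=[C:8](C)[C@H:9](c2ccoc2)[C:3]1=O>>C[C:6](/[C:8](C)=[CH:9]/c1ccoc1)=[C:3]=O`, concerns the ring that is gone on the right. The forecaster reasoned that opening a four-membered ring would lead to a conjugated product at roughly neutral energy. The drawn structures supply the particulars. On the left, C3 is the carbonyl carbon, C6 and C8 each carry a methyl group and share the ring's double bond, and C9 carries a hydrogen and a furan ring. Going to the right, C3-C9 breaks, C3-C6 rises to a double bond, C8-C9 rises to a double bond, and C6-C8 drops to a single bond. No bond forms. As drawn, from left to right, this step is an electrocyclic ring opening of a cyclobutenone to a vinylketene.

The forecaster judged the furan ring on C9 to be the most consequential substituent. The forecaster reasoned that C9 would develop partial radical character as it parted from C3 and that the furan ring would delocalize the developing orbital. The forecaster thought that the ketene fragment would also be stabilized by its oxygen. The forecaster concluded that the barrier should be somewhat lower than that of a bare cyclobutenone. The forecaster expected C3-C9 to be quite stretched at the saddle point. The forecaster reasoned that a saddle point between two ends of roughly equal energy should be central.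

The discussion now turns to the calculation. The level is ωB97M-V/def2-TZVP//B3LYP-D3(BJ)/def2-SVP in the gas phase and the energies are given in enthalpy, unless something else is named; a barrier is counted from the minimum at the reactant end of the path. For the overall step the calculation places a reaction energy in enthalpy between the minima at the two ends of the path at ωB97M-V/def2-TZVP//B3LYP-D3(BJ)/def2-SVP in the gas phase that comes to 6.1 kcal/mol. At this level and between these minima, the step is more uphill than the forecaster's guess of roughly neutral energy. The path has a single stage. The climb on that path is a barrier in enthalpy above the minimum at the reactant end of the path at ωB97M-V/def2-TZVP//B3LYP-D3(BJ)/def2-SVP in the gas phase that comes to 25.8 kcal/mol. The blind forecast of 25.0 kcal/mol for the barrier in enthalpy above the minimum at the reactant end of the path at ωB97M-V/def2-TZVP//B3LYP-D3(BJ)/def2-SVP in the gas phase was 0.8 kcal/mol too low, which counts as a hit.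

Next comes the breaking bond itself. The optimised structures have C3-C9 at 1.58 Å at the reactant end of the path and then C3-C9 at 2.12 Å at the transition state. The forecast of 2.12 Å for C3-C9 was exactly right, which counts as a hit.

The electronic description comes next. Charges are IAO charges and bond orders are Wiberg bond orders in the IAO basis, at B3LYP-D3(BJ)/def2-SVP. On the carbonyl carbon the calculation finds a charge of 0.37 e on C3 at the reactant end of the path and a charge of 0.38 e on C3 at the transition state. The other end of the breaking bond carries a charge of -0.17 e on C9 at the reactant end of the path and a charge of -0.23 e on C9 at the transition state. The saddle-point structure has C3-C9 with a bond order of 0.40, and C3-C9 has made 58% of its change in bond order. The other three bonds of the frame appear as C3-C6 with a bond order of 1.31, C8-C9 with a bond order of 1.26 and C6-C8 with a bond order of 1.39. On the position of the saddle point along the path, the blind forecast that the transition state would be central holds: the saddle point is central.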